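In the step `CC[N+:7](=[CH2:4])[O-:9].C[C:3](C)=[N:2]CC#N>>CC[N:7]1[CH2:4][N:2](CC#N)[C:3](C)(C)[O:9]1`, which bonds change, how far has each new bond come at the transition state, and how high is the barrier?

As drawn, from left to right, this step is a 1,3-dipolar cycloaddition of a nitrone to an imine. Partner A is `[CH2:4]=[N+:7]([O-:9])CC`, which bears C4, N7 and O9, and partner B is `C[C:3](C)=[N:2]CC#N`, which bears N2 and C3. Partner A carries a formal positive charge on N7 and a formal negative charge on O9; N7 also holds an ethyl group, and C4 is a methylene end double-bonded to N7. Partner B has a carbon-nitrogen double bond between C3 and N2; C3 bears two methyl groups and N2 bears the cyanomethyl group. Reading the product against these structures, two bonds form: C4-N2 and O9-C3. Each new bond reaches one end of the double bond of partner B. C4-N7 drops to a single bond, and N2-C3 drops to a single bond. The formal charges on N7 and O9 are gone in the product, whose ring holds five atoms: N7, C4, N2, C3 and O9.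

Does the path pass through an intermediate? The path runs in one stage. The calculation locates a transition state with a single imaginary frequency of 431i cm-1, and its shape is endo. The saddle point has lengths of 1.98 Å for C4-N2 and 2.00 Å for O9-C3 at the transition state, and the product end has a C4-N2 distance of 1.46 Å at the product end of the path and an O9-C3 distance of 1.45 Å.

How far has each bond come? Bond orders are Wiberg bond orders in the IAO basis and charges are IAO charges, at B3LYP-D3(BJ)/def2-SVP. The two forming bonds show a bond order of 0.44 for C4-N2 at the transition state and a bond order of 0.39 for O9-C3, while the two bonds drawn double in the partners carry a bond order of 1.38 for C4-N7 and a bond order of 1.41 for N2-C3. On average the two forming bonds stand at 44% of their change in bond order, and the saddle point is central. C4-N2 and O9-C3 are about equally far along at the transition state.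

How high is the climb? Energies are given in free energy (low modes after Grimme, 1 atm) at ωB97M-V/def2-TZVP//B3LYP-D3(BJ)/def2-SVP in the gas phase and a barrier is counted from the separated molecules, unless something else is named. The calculation gives a barrier that comes to 27.1 kcal/mol in free energy (low modes after Grimme, 1 atm) above the separated molecules at ωB97M-V/def2-TZVP//B3LYP-D3(BJ)/def2-SVP in the gas phase.

What does it cost, in electronic energy, to bend each partner into shape, and what comes back? Here the 16.5 kcal/mol of electronic energy to distort partner A, the 12.0 kcal/mol of electronic energy to distort partner B and the electronic interaction energy of -22.9 kcal/mol between them add up to the barrier of 5.6 kcal/mol in electronic energy above the separated molecules at B3LYP-D3(BJ)/def2-SVP in the gas phase.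

Which pair of frontier orbitals lies closer? The gap from the HOMO of partner B to the LUMO of partner A at B3LYP-D3(BJ)/def2-SVP, 6.4 eV, is larger than the gap from the HOMO of partner A to the LUMO of partner B at B3LYP-D3(BJ)/def2-SVP, 5.5 eV.

Where does the step end? The five-membered ring closes with a -7.5 kcal/mol reaction energy in free energy (low modes after Grimme, 1 atm) between the separate, relaxed molecules of the two sides at ωB97M-V/def2-TZVP//B3LYP-D3(BJ)/def2-SVP in the gas phase.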